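`C/[CH:2]=[NH+:8]\[C-:1](N)O.C[CH2:3]C`

Take the bonds to be made and broken among C1, C2, C3 and H3 straight from the drawn reaction: `C/[CH:2]=[NH+:8]\[C-:1](N)O.C[CH2:3]C>>C[CH2:2][NH:8][C:1](N)(O)[CH:3](C)C`. In this step, as in every member of its class, a carbon-carbon bond forms, a carbon-hydrogen bond forms, a carbon-hydrogen bond breaks and a carbon-nitrogen double bond becomes a single bond; the members are steps that start from two molecules, all from a public data set and recomputed here. The sorting looks at the changing bonds and at which of them share an atom, at nothing beyond in the molecules; the members hold up to 10 non-hydrogen atoms.

What are the two molecules? One is a charged open chain. Its C1 carries a formal negative charge, an amino group and a hydroxyl group, and it is bonded to N8. You find a hydrogen and a formal positive charge on N8, and a double bond joins that nitrogen to C2, which bears a methyl group and one hydrogen. The other molecule is propane: C3 is its central carbon, with two methyl groups, and H3 is one of the two hydrogens on C3.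

Which bonds change as drawn? C3-H3 breaks, and C2-H3 forms, which hands H3 from the propane to the chain. C1-C3 forms as well, and that links the two molecules.

What is new in the product? It is a neutral amine. C1 now bears an isopropyl group through C3, and C2 has two hydrogens, the former H3 among them. N8 has lost its formal charge and holds single bonds to C1 and C2.

The geometries come from B3LYP-D3(BJ)/def2-SVP; the barriers, electronic energies in the gas phase, count from the separated molecules. Between M06-2X/def2-TZVP and ωB97M-V/def2-TZVP this step's barrier moves by -1.7 kcal/mol: from 27.3 kcal/mol to 25.6 kcal/mol. The 78 steps of its class computed alike show -1.2 kcal/mol in the median for that change, eight of ten between -1.8 kcal/mol and -0.5 kcal/mol: this step lies inside that span. For a next step of this class computed alike, add the class's median to its barrier at M06-2X/def2-TZVP and allow 0.7 kcal/mol either way for the barrier at ωB97M-V/def2-TZVP: in the class itself that held for eight of ten or more of the steps. Taken as it is, this step's barrier at M06-2X/def2-TZVP misses the one at ωB97M-V/def2-TZVP by 1.7 kcal/mol; with the median added the sum reads 26.1 kcal/mol and misses by 0.5 kcal/mol: within the allowance. This step is itself among the 78 steps counted.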